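Question: for the step `C[C@@:7](C1CCC1)([C:9](=[O:3])[O-:2])[N+:10](=[O:5])[O-:8]>>C/[C:7](C1CCC1)=[N+:10](\[O-:5])[O-:8].[C:9](=[O:3])=[O:2]`, how high is the barrier, how far apart do C9 and C7 stand at the transition state, and where on the path does that saddle point lie?

The forecaster pictured the electron pair of C9-C7 staying on C7 and passing into the nitro group, with no proton moving and no new bond forming. It reasoned that the barrier would simply be the cost of stretching this one carbon-carbon bond until the departing fragment had straightened toward carbon dioxide and C7 had flattened. The forecaster expected the nitro group to be an excellent acceptor for the negative charge, and it expected the polar medium to stabilise the anion as it formed. The methyl and cyclobutyl groups were thought to oppose that charge slightly, but the forecaster judged the effect small beside the help of the nitro group. It also expected the passage from a tetrahedral to a planar C7 to relax the angles at the cyclobutyl attachment. The forecaster judged that this stabilisation of the anion should keep the barrier down. It argued that the help would be felt only once the departing fragment had nearly straightened and C7 had nearly flattened, so it expected a transition state midway along the path, with C9-C7 stretched well beyond its normal length.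

The step drawn here, read from left to right, is a loss of carbon dioxide from a nitroacetate anion.

The structures as drawn come next. On the left, C7 carries a methyl group, a cyclobutyl group, the carboxylate carbon C9 and the nitro nitrogen N10. On the right, C7 stands doubly bonded to N10, which bears O5 and O8, each drawn with a negative charge, and C9 leaves with O2 and O3 as carbon dioxide. Reading across the arrow, C9-C7 breaks, O2-C9 rises to a double bond, C7-N10 rises to a double bond, and N10-O5 drops to a single bond.

Now the energy. The setting, unless another is named: electronic energy, ωB97M-V/def2-TZVP//B3LYP-D3(BJ)/ma-def2-SVP (with p functions on hydrogen), a conductor-like polarizable continuum model of water, with a barrier measured from the minimum at the reactant end of the path; the geometries were optimised in that medium too. The path has a single stage. The calculation finds a barrier that comes to 19.4 kcal/mol in electronic energy above the minimum at the reactant end of the path at ωB97M-V/def2-TZVP//B3LYP-D3(BJ)/ma-def2-SVP (with p functions on hydrogen) in a conductor-like polarizable continuum model of water. The blind forecast of 22.0 kcal/mol for the barrier in electronic energy above the minimum at the reactant end of the path at ωB97M-V/def2-TZVP//B3LYP-D3(BJ)/ma-def2-SVP (with p functions on hydrogen) in a conductor-like polarizable continuum model of water turned out 2.6 kcal/mol too high. For the step as a whole, the two ends of the path are separated by a reaction energy of 12.3 kcal/mol in electronic energy between the minima at the two ends of the path at ωB97M-V/def2-TZVP//B3LYP-D3(BJ)/ma-def2-SVP (with p functions on hydrogen) in a conductor-like polarizable continuum model of water.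

Next, the geometry of the breaking bond. The optimised structures have a C9-C7 distance of 1.58 Å at the reactant end of the path and a C9-C7 distance of 2.31 Å at the transition state. The forecast of 2.10 Å for C9-C7 turned out 0.21 Å too short.

That leaves the position of the saddle point, which needs the electronic picture. Charges are IAO charges and bond orders are Wiberg bond orders in the IAO basis, at B3LYP-D3(BJ)/ma-def2-SVP (with p functions on hydrogen). The carboxylate carbon has 0.51 e on C9 at the reactant end of the path and 0.62 e on C9 at the transition state. Its neighbour across the breaking bond has 0.03 e on C7 at the reactant end of the path and -0.05 e on C7 at the transition state. For the bond that breaks, the optimised saddle point has C9-C7 with a bond order of 0.21. C9-C7 stands at 76% of its change in bond order. The two carbon-oxygen bonds of the departing fragment stand at O2-C9 with a bond order of 1.80 and C9-O3 with a bond order of 1.80. Around the nitrogen the values are C7-N10 with a bond order of 1.27, N10-O5 with a bond order of 1.25 and N10-O8 with a bond order of 1.26. The blind forecast that the transition state would be central does not hold: the saddle point is late.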